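The bonds to be made and broken stand in the drawing `O=C[C:2]([CH:6]=[CH2:4])=[CH2:9].C1CC1[CH:3]=[S:5]>>O=C[C:2]1=[CH:6][CH2:4][C@H:3](C2CC2)[S:5][CH2:9]1`: C4-C3 and C9-S5 are the two that form, and the carbon-sulfur double bond C3-S5 drops to a single bond. The step drawn here, read from left to right, is a hetero-Diels-Alder reaction of a diene with a thiocarbonyl compound. The diene, `[CH2:4]=[CH:6][C:2](=[CH2:9])C=O`, has one double bond between C4 and C6 and another between C2 and C9, with a single bond joining C6 to C2. C4 and C9 are its two methylene ends, C6 bears one hydrogen, and C2 bears a formyl group. The thiocarbonyl compound, `[S:5]=[CH:3]C1CC1`, has a cyclopropyl group and one hydrogen on C3, while S5 is bonded to C3 alone. Within the diene chain, C4-C6 and C2-C9 each drop to a single bond, and C6-C2 rises to a double bond. The product, `O=C[C:2]1=[CH:6][CH2:4][C@H:3](C2CC2)[S:5][CH2:9]1`, contains a new six-membered ring of five carbons and one sulfur. In that ring S5 links C3 to C9, and C3 is a stereocentre carrying the cyclopropyl group, one hydrogen, S5 and C4. Geometries from B3LYP-D3(BJ)/def2-SVP; on them electronic energies in the gas phase, barriers from the separated molecules. 8.4 kcal/mol at M06-2X/def2-TZVP, 9.5 kcal/mol at ωB97M-V/def2-TZVP: this step's barrier moves by +1.1 kcal/mol between the two. The median move among 148 steps of its class computed alike is +0.6 kcal/mol; eight of ten moves range from -0.5 kcal/mol to +1.2 kcal/mol: this step lies inside that span. The class moves by +0.6 kcal/mol in the median, by less than its allowance; on a single step the median may help or not; on a next step computed alike the M06-2X/def2-TZVP barrier and the class's median together estimate the barrier that ωB97M-V/def2-TZVP would give, allowance 1.1 kcal/mol: in eight of ten cases or more a counted step stayed within the allowance. This step's own barriers, 8.4 kcal/mol at M06-2X/def2-TZVP and 9.5 kcal/mol at ωB97M-V/def2-TZVP, differ by 1.1 kcal/mol; with the median added the sum reads 9.0 kcal/mol and misses by 0.5 kcal/mol: within the allowance. The 148 steps counted do not include this step.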